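`COC(=O)[C:10]1=[C:2](c2cccnc2)[O:5][C:4](=[O:9])[C:1]1=[O:8]`

Notes to self on this ring opening. Start with the drawing. The ring on the left is five-membered: C10, C2, O5, C4, C1. C10 carries the ester group, C2 carries the pyridine ring, and C1 and C4 are both carbonyl carbons, with O8 on C1 and O9 on C4. O5 is the ring oxygen, bonded to C2 on one side and to the C4 carbonyl on the other, and C1 and C4 are neighbours.

The step as drawn: `COC(=O)[C:10]1=[C:2](c2cccnc2)[O:5][C:4](=[O:9])[C:1]1=[O:8]>>COC(=O)[C:10]([C:2](c1cccnc1)=[O:5])=[C:1]=[O:8].[C-:4]#[O+:9]`

The step drawn here, read from left to right, is a loss of carbon monoxide from a furan-2,3-dione to an alpha-oxoketene.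

Reading across the arrow, two bonds break, O5-C4 and C4-C1, and C4 leaves with O9 as carbon monoxide. O5-C2 rises to a double bond. C1-C10 rises to a double bond as well, C4-O9 rises to a triple bond, and C10-C2 drops to a single bond. On the right the ring is gone: the ester group is still on C10, the pyridine ring is still on C2, and C10, C1 and O8 make up the ketene unit.

The saddle point and the minima on both sides were optimised at B3LYP-D3(BJ)/def2-SVP in gas phase, and every other level here is a single point on those geometries. What do I want to pin down? How high is the barrier at the geometry's own level? What barrier does each single-point level give? What reaction energy goes with each level? By how much does each barrier differ from the one at the geometry's own level?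

Unless something else is named, an energy here is an electronic energy at B3LYP-D3(BJ)/def2-SVP in the gas phase, and a barrier is counted from the reactant at its lowest located minimum.

Starting with the saddle point, with the saddle point and the minima on both sides kept as optimised at B3LYP-D3(BJ)/def2-SVP, the barrier in electronic energy above the reactant at its lowest located minimum in the gas phase comes to 30.1 kcal/mol at B3LYP-D3(BJ)/def2-SVP, 29.4 kcal/mol at B3LYP/6-31G(d), 31.0 kcal/mol at B3LYP/def2-SVP, 27.2 kcal/mol at M06-2X/6-311+G(d,p), 32.9 kcal/mol at PBE0-D3(BJ)/def2-TZVP and 30.0 kcal/mol at ωB97X-D/def2-TZVP.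

Now the right side of the equation against the left. For this pair the calculation has a reaction energy in electronic energy between the separate, relaxed molecules of the two sides at B3LYP-D3(BJ)/def2-SVP in the gas phase that comes to 21.1 kcal/mol. Next come a reaction energy in electronic energy between the separate, relaxed molecules of the two sides at B3LYP/6-31G(d)//B3LYP-D3(BJ)/def2-SVP in the gas phase that comes to 17.8 kcal/mol and a reaction energy in electronic energy between the separate, relaxed molecules of the two sides at B3LYP/def2-SVP//B3LYP-D3(BJ)/def2-SVP in the gas phase that comes to 18.1 kcal/mol. Beside these stand a reaction energy in electronic energy between the separate, relaxed molecules of the two sides at M06-2X/6-311+G(d,p)//B3LYP-D3(BJ)/def2-SVP in the gas phase that comes to 10.5 kcal/mol and a reaction energy in electronic energy between the separate, relaxed molecules of the two sides at PBE0-D3(BJ)/def2-TZVP//B3LYP-D3(BJ)/def2-SVP in the gas phase that comes to 22.9 kcal/mol. Completing the set, there is a reaction energy in electronic energy between the separate, relaxed molecules of the two sides at ωB97X-D/def2-TZVP//B3LYP-D3(BJ)/def2-SVP in the gas phase that comes to 13.9 kcal/mol.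

Back to the barrier, with each single-point level set against the geometry's own, in the order used above. Set against B3LYP-D3(BJ)/def2-SVP, B3LYP/6-31G(d)//B3LYP-D3(BJ)/def2-SVP moves the barrier, counted from the reactant at its lowest located minimum, by 0.7 kcal/mol, which counts as about the same, both in electronic energy in the gas phase. Next, set against B3LYP-D3(BJ)/def2-SVP, B3LYP/def2-SVP//B3LYP-D3(BJ)/def2-SVP moves the barrier, counted from the reactant at its lowest located minimum, by 0.9 kcal/mol, which counts as about the same, both in electronic energy in the gas phase. Then, set against B3LYP-D3(BJ)/def2-SVP, M06-2X/6-311+G(d,p)//B3LYP-D3(BJ)/def2-SVP lowers the barrier, counted from the reactant at its lowest located minimum, by 2.9 kcal/mol, both in electronic energy in the gas phase. On to the fourth of them: set against B3LYP-D3(BJ)/def2-SVP, PBE0-D3(BJ)/def2-TZVP//B3LYP-D3(BJ)/def2-SVP raises the barrier, counted from the reactant at its lowest located minimum, by 2.8 kcal/mol, both in electronic energy in the gas phase. Finally, set against B3LYP-D3(BJ)/def2-SVP, ωB97X-D/def2-TZVP//B3LYP-D3(BJ)/def2-SVP moves the barrier, counted from the reactant at its lowest located minimum, by 0.1 kcal/mol, which counts as about the same, both in electronic energy in the gas phase.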